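Ring first: at the saddle point of `CC[CH:4]=[N+:6]=[N-:2].C/[N:1]=[CH:8]/CCC#N>>CC[C@H:4]1[N:6]=[N:2][N:1](C)[C@H:8]1CCC#N` the reacting atoms form a ring of five, namely C4, N6, N2, N1 and C8. The step drawn here, read from left to right, is a 1,3-dipolar cycloaddition of a diazo compound to an imine.

Reading the drawing, C4 carries the ethyl group and is bonded to N6, which is bonded in turn to the terminal N2. On the other partner, C8 carries a chain ending in the cyano group, and N1 carries the methyl group. Two bonds form, C4-C8 and N2-N1. C4-N6 drops to a single bond, and C8-N1 drops to a single bond too. The cyano group is drawn alike on both sides. The saddle point and the minima on both sides were optimised at B3LYP-D3(BJ)/def2-SVP, in gas phase; every other level here is a single point on those geometries.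

Open questions for later me: how high is the saddle point above the two partners, what does each of the other levels give for that barrier, and what does each give for the whole step?

Convention: unless something else is named, barriers are counted from the separated molecules and given in electronic energy, in the gas phase, at B3LYP-D3(BJ)/def2-SVP. The calculation has a 13.0 kcal/mol barrier at B3LYP-D3(BJ)/def2-SVP in the gas phase, in electronic energy, above the separated molecules as the starting entry. The first single point changes the basis set alone and has an 11.1 kcal/mol barrier at B3LYP-D3(BJ)/6-31G(d)//B3LYP-D3(BJ)/def2-SVP in the gas phase, in electronic energy, above the separated molecules. Then come two single points that share a functional and differ in basis set. One of them yields a 15.6 kcal/mol barrier at M06-2X/6-311+G(d,p)//B3LYP-D3(BJ)/def2-SVP in the gas phase, in electronic energy, above the separated molecules. The other yields an 18.1 kcal/mol barrier at M06-2X/def2-TZVP//B3LYP-D3(BJ)/def2-SVP in the gas phase, in electronic energy, above the separated molecules. The remaining functional, the last entry in my notes, comes with an 18.1 kcal/mol barrier at ωB97X-D/def2-TZVP//B3LYP-D3(BJ)/def2-SVP in the gas phase, in electronic energy, above the separated molecules.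

Now the whole step, with the levels in the same order. For the balance between the two sides, the starting entry is a reaction energy of -25.2 kcal/mol at B3LYP-D3(BJ)/def2-SVP in the gas phase, in electronic energy, between the separate, relaxed molecules of the two sides. The changed basis set comes with a reaction energy of -26.7 kcal/mol at B3LYP-D3(BJ)/6-31G(d)//B3LYP-D3(BJ)/def2-SVP in the gas phase, in electronic energy, between the separate, relaxed molecules of the two sides. The pair sharing a functional has a reaction energy of -27.6 kcal/mol at M06-2X/6-311+G(d,p)//B3LYP-D3(BJ)/def2-SVP in the gas phase, in electronic energy, between the separate, relaxed molecules of the two sides for its first member. Its second member has a reaction energy of -25.2 kcal/mol at M06-2X/def2-TZVP//B3LYP-D3(BJ)/def2-SVP in the gas phase, in electronic energy, between the separate, relaxed molecules of the two sides. The final entry is a reaction energy of -27.6 kcal/mol at ωB97X-D/def2-TZVP//B3LYP-D3(BJ)/def2-SVP in the gas phase, in electronic energy, between the separate, relaxed molecules of the two sides.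

Back to the saddle point, this time for the shifts, in the same order of levels. For the single point with the changed basis set, set against B3LYP-D3(BJ)/def2-SVP, B3LYP-D3(BJ)/6-31G(d)//B3LYP-D3(BJ)/def2-SVP lowers the barrier, counted from the separated molecules, by 1.9 kcal/mol; both barriers are in electronic energy in the gas phase. Moving to the pair, set against B3LYP-D3(BJ)/def2-SVP, M06-2X/6-311+G(d,p)//B3LYP-D3(BJ)/def2-SVP raises the barrier, counted from the separated molecules, by 2.6 kcal/mol; both barriers are in electronic energy in the gas phase. For its second member, set against B3LYP-D3(BJ)/def2-SVP, M06-2X/def2-TZVP//B3LYP-D3(BJ)/def2-SVP raises the barrier, counted from the separated molecules, by 5.1 kcal/mol; both barriers are in electronic energy in the gas phase. For the remaining entry, set against B3LYP-D3(BJ)/def2-SVP, ωB97X-D/def2-TZVP//B3LYP-D3(BJ)/def2-SVP raises the barrier, counted from the separated molecules, by 5.1 kcal/mol; both barriers are in electronic energy in the gas phase.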